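`NS(=O)(=O)c1cc(S(N)(=O)=O)[c:2]([NH:6][C:4]([c:3]2cc3ccccc3oc2=O)=[O:5])cc1C(F)(F)F`

The moving part is the bond C4-N6, in this molecule: `NS(=O)(=O)c1cc(S(N)(=O)=O)[c:2]([NH:6][C:4]([c:3]2cc3ccccc3oc2=O)=[O:5])cc1C(F)(F)F`

What happens here is a turn about the carbon-nitrogen bond in an N-aryl amide. I look at both ends of the axis. C4 carries O5 and the coumarin ring at C3. N6 carries H6 and the aryl ring at C2, with a sulfonamide group beside C2 and a trifluoromethyl group further round that ring. The neural network potential OrbMol v2 supplied both energies and geometries. At the start H6 stands on the side of O5, and at the end C2 does.

The forecaster saw a secondary amide joining a coumarin carbonyl to a very electron-poor ring, and judged the start to be the less favoured geometry, with the aryl ring pressed against the coumarin at C3. That crowding, the forecaster reasoned, had to twist the rings and weaken conjugation, though a contact between H6 and the neighbouring sulfonyl oxygen kept some stabilisation. The end looked like the normal amide, with H6 pointing at the lactone carbonyl in a hydrogen-bonded ring and the whole system almost flat, and the forecaster placed it clearly lower. The forecaster mistakenly took the sulfonyl and trifluoromethyl groups to pull the nitrogen lone pair away from the aryl ring and leave it for the carbonyl, keeping the amide resonance fairly strong; in fact such groups draw the lone pair into the ring and weaken the amide resonance. Rotation had to break that resonance, yet the strain already present at the start and the missing hydrogen bond at the saddle pointed to a moderate barrier. At the saddle the forecaster pictured N6 going pyramidal and C4-N6 stretching.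

I take the energies first. Numbers mean gas-phase electronic energy, measured from the starting form, unless said otherwise. I read a barrier of 10.8 kcal/mol in electronic energy. A single initial conformer stands behind the barrier. I also get 10.3 kcal/mol as the free energy of activation at 298 K (Grimme's treatment of low modes). The guess for the barrier in electronic energy, 13.0 kcal/mol, lay 2.2 kcal/mol too high. Then I note a return barrier of 12.3 kcal/mol in electronic energy. The step ends 1.5 kcal/mol below its start in electronic energy. The guess for the end minus the start in electronic energy, -8.5 kcal/mol, lay 7.0 kcal/mol too low. In free energy at 298 K the end lies at -1.4 kcal/mol against the start.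

Now I go to the atoms. At the start C4-N6 is 1.38 Å, at the transition state 1.45 Å, at the end 1.38 Å. The guess for the axis at the transition state, 1.43 Å, lay 0.02 Å too short. At the saddle point the angle sum at N6 comes to about 360°; it is 360° at the start and 359° at the end. The guess that N6 would go pyramidal at the saddle did not hold. C4-O5 moves from 1.21 Å at the start to 1.20 Å at the saddle point and to 1.21 Å at the end. At the start C4-C3 is 1.50 Å, at the transition state 1.49 Å, at the end 1.50 Å. I follow the torsions next. The torsion O5-C4-N6-H6 passes from about 15° through 90° at the saddle to about 180°. The dihedral angle O5-C4-N6-C2 reads -85° at the transition state, against about -170° at the start and about -10° at the end. C4-C3 turns as well on the way. The potential imitates ωB97M-V in def2-TZVPD. My search ends with this path. Just one of the two paths over the top was followed.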